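`CO[C:6]([CH:4]=[CH2:9])=[CH2:3].FC(F)[CH:8]=[O:7]`

Start with the structures: you see a methoxy group on C6 and a difluoromethyl group on C8, in `CO[C:6]([CH:4]=[CH2:9])=[CH2:3].FC(F)[CH:8]=[O:7]>>CO[C:6]1=[CH:4][CH2:9][O:7][C@@H:8](C(F)F)[CH2:3]1`. C6 stands next to the methylene end C3, and C8 is the carbonyl carbon bound to O7. Which bonds must change? C3-C8 forms and C9-O7 forms, so a ring of six atoms closes. C3-C6, C4-C9 and C8-O7 each drop to a single bond, while C6-C4 rises to a double bond. The step drawn here, read from left to right, is a hetero-Diels-Alder reaction of a diene with a heterodienophile.

What would you predict from the drawing alone? The forecaster reasoned that the methoxy group raised the electron density at the diene's terminal carbons. It reasoned that the difluoromethyl group pulled electron density away from C8. The forecaster expected a small frontier-orbital gap between the partners, and it expected that gap to keep the barrier down. The forecaster thought carbonyl pi bonds were strong. It expected less energy release than from an all-carbon cycloaddition, but it thought the fluorines weakened the carbonyl. The reaction should still be clearly downhill.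

How high is the climb, then? Energies are given in electronic energy at ωB97M-V/def2-TZVP//B3LYP-D3(BJ)/def2-SVP in the gas phase and a barrier is counted from the separated molecules, unless something else is named. The calculation gives a barrier that comes to 16.1 kcal/mol above the separated molecules, in electronic energy at ωB97M-V/def2-TZVP//B3LYP-D3(BJ)/def2-SVP in the gas phase. The blind forecast of 13.0 kcal/mol for the barrier in electronic energy above the separated molecules at ωB97M-V/def2-TZVP//B3LYP-D3(BJ)/def2-SVP in the gas phase came out 3.1 kcal/mol too low.

Now keep the same saddle point and change the kind of energy. With zero-point energy you reach a barrier that comes to 18.1 kcal/mol above the separated molecules, in electronic energy with zero-point energy at ωB97M-V/def2-TZVP//B3LYP-D3(BJ)/def2-SVP in the gas phase. Enthalpy brings a barrier that comes to 17.2 kcal/mol above the separated molecules, in enthalpy at ωB97M-V/def2-TZVP//B3LYP-D3(BJ)/def2-SVP in the gas phase. The free energy shows a barrier that comes to 31.3 kcal/mol above the separated molecules, in free energy (harmonic, 1 atm) at ωB97M-V/def2-TZVP//B3LYP-D3(BJ)/def2-SVP in the gas phase. Treat the low modes differently and you find a barrier that comes to 31.8 kcal/mol above the separated molecules, in free energy (low modes after Grimme, 1 atm) at ωB97M-V/def2-TZVP//B3LYP-D3(BJ)/def2-SVP in the gas phase. A standard state is the reference concentration at which every dissolved species is counted when a free energy is quoted. Switch that reference and the harmonic treatment shows a barrier that comes to 29.4 kcal/mol above the separated molecules, in free energy (harmonic, 1 M) at ωB97M-V/def2-TZVP//B3LYP-D3(BJ)/def2-SVP in the gas phase. The low-mode treatment then shows a barrier that comes to 29.9 kcal/mol above the separated molecules, in free energy (low modes after Grimme, 1 M) at ωB97M-V/def2-TZVP//B3LYP-D3(BJ)/def2-SVP in the gas phase.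

What if you change the method instead? Keeping the structures of the saddle point and of the minima on both sides as B3LYP-D3(BJ)/def2-SVP gave them, the barrier in electronic energy above the separated molecules in the gas phase is 10.0 kcal/mol at B3LYP-D3(BJ)/def2-SVP, 14.5 kcal/mol at M06-2X/6-311+G(d,p), 12.7 kcal/mol at ωB97X-D/def2-SVP, 16.6 kcal/mol at ωB97X-D/def2-TZVP and 16.1 kcal/mol at ωB97M-V/def2-TZVP. Set each one against the method that made the geometries. With B3LYP-D3(BJ)/def2-SVP as the reference, M06-2X/6-311+G(d,p)//B3LYP-D3(BJ)/def2-SVP gives a barrier, counted from the separated molecules, that is 4.5 kcal/mol higher, in electronic energy in the gas phase. Then, with B3LYP-D3(BJ)/def2-SVP as the reference, ωB97X-D/def2-SVP//B3LYP-D3(BJ)/def2-SVP gives a barrier, counted from the separated molecules, that is 2.7 kcal/mol higher, in electronic energy in the gas phase. And with B3LYP-D3(BJ)/def2-SVP as the reference, ωB97X-D/def2-TZVP//B3LYP-D3(BJ)/def2-SVP gives a barrier, counted from the separated molecules, that is 6.6 kcal/mol higher, in electronic energy in the gas phase.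

Where does the step lead? The path has a -23.6 kcal/mol reaction energy between the minima at the two ends of the path, in electronic energy at ωB97M-V/def2-TZVP//B3LYP-D3(BJ)/def2-SVP in the gas phase. It also has a -21.9 kcal/mol reaction energy between the minima at the two ends of the path, in electronic energy at B3LYP-D3(BJ)/def2-SVP in the gas phase. The step shows a -34.4 kcal/mol reaction energy between the separate, relaxed molecules of the two sides, in electronic energy at ωB97M-V/def2-TZVP//B3LYP-D3(BJ)/def2-SVP in the gas phase. The blind forecast of -26.0 kcal/mol for the reaction energy in electronic energy between the separate, relaxed molecules of the two sides at ωB97M-V/def2-TZVP//B3LYP-D3(BJ)/def2-SVP in the gas phase came out 8.4 kcal/mol too high.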